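The bonds that have to be made in `[CH:7]#[N+:4][CH2-:5].CS[C:2](C)=[CH2:6]>>CS[C@@:2]1(C)[CH2:5][N:4]=[CH:7][CH2:6]1` are C7-C6 and C5-C2, and none of the connections drawn on the left is lost entirely. The step drawn here, read from left to right, is a 1,3-dipolar cycloaddition of a nitrile ylide to an alkene. The nitrile ylide, `[CH:7]#[N+:4][CH2-:5]`, is a chain of three heavy atoms. C7 is its carbon end and bears one hydrogen; a triple bond joins it to N4, which carries the formal positive charge. N4 is joined by a single bond to C5, the methylene end, which bears two hydrogens and the formal negative charge. The two termini of this chain, C7 and C5, are the atoms that take new partners, and N4 in the middle takes none. The alkene, `CS[C:2](C)=[CH2:6]`, has its double bond between C2 and C6. C6 is a methylene end with two hydrogens and no other substituent. C2 carries both substituents of the alkene: a methyl group and a methylthio group, whose sulfur is bonded directly to C2 and bears a methyl group of its own. The pairing as drawn is this: C7 bonds to the unsubstituted C6, and C5 bonds to the substituted C2. C6-C2 drops to a single bond. Every atom of both molecules stays in the product, `CS[C@:2]1(C)[CH2:6][CH:7]=[N:4][CH2:5]1`, a neutral five-membered ring of C2, C5, N4, C7 and C6, closed by the two new bonds. The triple bond of the ylide is now a double bond between N4 and C7, and the formal charges are gone. C2 now bears the methyl group, the methylthio group, C5 and C6, and it is the one stereocentre, drawn with a single defined configuration. B3LYP-D3(BJ)/def2-SVP for energies, geometries and harmonic frequencies alike, ideal gases at 298.15 K and 1 atm each; in this class two molecules meet at the saddle point, and barriers count from the separated molecules. Added here are the changes in zero-point energy and thermal enthalpy and the entropy term, which is minus the temperature times the change in entropy. In electronic energy 5.2 kcal/mol, in free energy 18.2 kcal/mol: this reaction's correction comes to +13.0 kcal/mol. The entropy term alone comes to +12.3 kcal/mol: at the saddle point two molecules move as one unit, and free motion has turned into vibration. In the 104 reactions counted for this class the median correction is +13.2 kcal/mol, four in five from +12.6 kcal/mol to +13.8 kcal/mol; here it lies inside that range. Among these reactions a correction of +13.2 kcal/mol brought the electronic barrier to the one in free energy, within a margin of 0.6 kcal/mol, in at least four cases in five. For this reaction the sum is 18.4 kcal/mol, the computed barrier 18.2 kcal/mol: a gap of 0.2 kcal/mol, inside the margin.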